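Two ester groups are in play here, one on each reactant, and I start by finding where they sit. In the diazo compound `COC(=O)[C:9](C)=[N+:7]=[N-:5]`, the carbon C9 carries a methyl group and a methyl ester directly. N7 is bonded to C9 and N5 is bonded to N7, with a formal plus charge on N7 and a formal minus charge on N5. In the alkyne `[CH:6]#[C:3]CC(=O)OC`, C6 is the terminal carbon and bears one hydrogen. C3 bears a methylene group, and that methylene leads on to the second methyl ester. So the ester of the alkyne stands one carbon away from C3, whereas the ester of the diazo compound stands right on C9.

Written out with labels, the step is `COC(=O)[C:9](C)=[N+:7]=[N-:5].COC(=O)C[C:3]#[CH:6]>>COC(=O)C[C:3]1=[CH:6][C@@:9](C)(C(=O)OC)[N:7]=[N:5]1`. As drawn, from left to right, this step is a 1,3-dipolar cycloaddition of a diazo compound to an alkyne.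

Reading across the arrow, two bonds form, C9-C6 and N5-C3. C9-N7 drops to a single bond, and C3-C6 drops from a triple to a double bond. C9 starts with three neighbours and finishes with four: the methyl group, the ester, N7 and C6. C3 keeps its methylene and C6 keeps its hydrogen. The product `COC(=O)CC1=C[C@@](C)(C(=O)OC)N=N1` is a five-membered ring, with a methyl group and an ester on one ring carbon and the side chain with the other ester on another.

What I want to know is what this climb costs, and for that I need a common yardstick: what follows is electronic energy at B3LYP-D3(BJ)/def2-SVP in the gas phase, with each barrier counted from the complex of the two partners, wherever nothing else is named. For the bonds, charges are IAO charges and bond orders are Wiberg bond orders in the IAO basis.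

The pairs to keep an eye on are C9 with C6 and N5 with C3. In the calculation, 26% into the stretch of the path in which the bonds change, the electronic energy at B3LYP-D3(BJ)/def2-SVP in the gas phase stands at 20.8 kcal/mol above the complex of the two partners; C9-C6 is 2.28 Å long (bond order 0.22), N5-C3 is 2.35 Å long (0.20).

Where does the transition state lie? The transition state lies at 32% of the stretch of the path in which the bonds change.

How high does it stand? The calculation gives a 21.4 kcal/mol barrier at B3LYP-D3(BJ)/def2-SVP in the gas phase, in electronic energy, above the complex of the two partners. Right beside it stands a 22.1 kcal/mol barrier at ωB97M-V/def2-TZVP//B3LYP-D3(BJ)/def2-SVP in the gas phase, in electronic energy, above the complex of the two partners.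

How far have the two forming bonds come at that saddle point? The two forming bonds have made 28% of their change in bond order at the transition state, on average: by that measure (under 40% early, over 60% late) it is early; where it lies on the way, in per cent of the stretch, is another measure. The path runs in one stage.

Past the barrier, the same two pairs of atoms are the ones to read again, C9 with C6 and N5 with C3. Then, in the calculation, 77% into the stretch of the path in which the bonds change, the electronic energy at B3LYP-D3(BJ)/def2-SVP in the gas phase stands at 9.0 kcal/mol below the complex of the two partners; C9-C6 is 1.69 Å long (bond order 0.88), N5-C3 is 1.83 Å long (0.78).

From the point at 77% of that stretch the energy has 30.1 kcal/mol yet to fall to the minimum at the product end of the path. Computed for the whole step is a reaction energy of -39.1 kcal/mol at B3LYP-D3(BJ)/def2-SVP in the gas phase, in electronic energy, between the minima at the two ends of the path.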